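I start where the forecaster started. The forecaster pictured a shift of the isocyano group on one carbon, with the group turning round so that its other end becomes the anchor.

Let me fix the structures before anything else. The reactant is `[H]/N=C(\C=O)O[C:4](=C)[N+:1]#[C-:5]`. C4 is a vinyl carbon. It bears an oxygen, a terminal methylene and the isocyano nitrogen N1. C5 is the terminal carbon beyond N1. The product is `[H]/N=C(\C=O)O[C:4](=C)[C:5]#[N:1]`. There C4 is bonded to C5, and N1 is the terminal atom. So C4-N1 breaks and C4-C5 forms. C4, N1 and C5 make up a ring of three atoms at the transition state.

Now the reasoning from the structures alone. The forecaster reasoned that an unsaturated carbon should bridge both ends of the migrating group at once. It reasoned that the oxygen lone pair would push density onto C4, and that this should ease the bridging. The forecaster thought the bonding would still have to reorganise a good deal, so it expected a high barrier all the same. For the geometry it expected both changing bonds to be stretched beyond ordinary single bonds. The forecaster guessed that the new carbon-carbon contact would be the longer of the two, because it thought carbon-carbon bonds should be intrinsically longer at a like degree of formation. The forecaster judged that the triangle would be close to symmetric between its two ends, so it expected a central transition state, although it thought the product should be the more stable side.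

I go to the geometry. The reactant minimum starts with C4-N1 at 1.38 Å at the reactant end of the path. At the saddle point I find C4-N1 at 1.77 Å at the transition state. On this distance, the forecast of 1.77 Å for C4-N1 came out exactly right, which counts as a hit. The other side of the triangle comes next. The optimised structure has C4-C5 at 1.62 Å. The forecast of 1.87 Å for C4-C5 came out 0.25 Å too long. For reference, the nitrile ends with C4-C5 at 1.44 Å at the product end of the path.

Is this a true saddle point? The frequency analysis shows a single imaginary frequency of 389i cm-1, and the path runs in one stage.

Now the height. One convention to set down: unless something else is named, an energy here is an electronic energy at ωB97M-V/def2-TZVP on geometries from B3LYP-D3(BJ)/def2-SVP in the gas phase, and a barrier is counted from the minimum at the reactant end of the path. I look at all the levels side by side: the barrier in electronic energy above the minimum at the reactant end of the path in the gas phase, always with the saddle point and the minima on both sides as optimised at B3LYP-D3(BJ)/def2-SVP, comes to 40.9 kcal/mol at B3LYP-D3(BJ)/def2-SVP, 37.0 kcal/mol at M06-2X/def2-TZVP and 36.2 kcal/mol at ωB97M-V/def2-TZVP. As to the height of the climb, the blind forecast of 34.0 kcal/mol for the barrier in electronic energy above the minimum at the reactant end of the path at ωB97M-V/def2-TZVP//B3LYP-D3(BJ)/def2-SVP in the gas phase came out 2.2 kcal/mol too low. The overall change is a reaction energy in electronic energy between the minima at the two ends of the path at ωB97M-V/def2-TZVP//B3LYP-D3(BJ)/def2-SVP in the gas phase that comes to -17.8 kcal/mol.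

What remains is how far the bonds have come. A note on terms: bond orders are Wiberg bond orders in the IAO basis and charges are IAO charges, at B3LYP-D3(BJ)/def2-SVP. In the calculation, C4-C5 stands at 64% of its change in bond order at the transition state, and C4-N1 stands at 59% of its change in bond order. Put as one figure, on average the two forming and breaking bonds stand at 62% of their change in bond order. Where the saddle point lies on the path is my final question: the blind forecast that the transition state would be central does not hold: the saddle point is late.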